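`C[C:2](=O)[C@@:9]1(C)[CH:4]=[CH:8][C:3](c2ccccn2)=[CH:1]1`

Take the bonds C2-C1 and C2-C9 in `C[C:2](=O)[C@@:9]1(C)[CH:4]=[CH:8][C:3](c2ccccn2)=[CH:1]1>>C[C:2](=O)[C@H:1]1[C:9](C)=[CH:4][CH:8]=[C:3]1c1ccccn1`: which has to be made, and which has to be broken? As drawn, from left to right, this step is a [1,5]-sigmatropic shift of an acyl group around a cyclopentadiene ring.

What is the reactant? It holds a ring of five carbons, C9, C4, C8, C3 and C1, closed by the bond between C1 and C9. C9 is the one ring atom outside the two double bonds. It carries a methyl group and an acetyl group, and the acetyl group is attached through its carbonyl carbon, C2. C4 and C8 each bear one hydrogen and share one of the double bonds. C3 and C1 share the other; C1 bears one hydrogen, and C3 bears a pyridine ring, attached through the carbon next to the pyridine nitrogen.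

Where does the acetyl group go? C2-C9 breaks and C2-C1 forms, so the group passes from C9 to its ring neighbour C1. C2 keeps its oxygen and its methyl group throughout.

And the double bonds of the ring? C9-C4 rises to a double bond and C3-C8 rises to a double bond, while C1-C3 drops to a single bond and C8-C4 drops to a single bond.

What is new in the product? The five-membered ring is still there, and C1 is now its atom outside the double bonds, bearing the hydrogen and the acetyl group between C9 and C3. C9 is left with its methyl group, and C3 with the pyridine ring. The stereocentre as drawn is C9 in the reactant and C1 in the product.

Both barriers are electronic energies in the gas phase, counted from the reactant at its lowest located minimum, on geometries from B3LYP-D3(BJ)/def2-SVP. -0.1 kcal/mol: by so much this step's barrier moves from B3LYP/def2-SVP, 17.8 kcal/mol, to B3LYP-D3(BJ)/def2-SVP, 17.7 kcal/mol. For that change the class's median is +0.4 kcal/mol over 136 steps computed alike; eight of ten lie between -0.3 kcal/mol and +1.2 kcal/mol; this step lies inside that span. Between B3LYP/def2-SVP and B3LYP-D3(BJ)/def2-SVP the class's median move is small, +0.4 kcal/mol: on a next step of this class computed alike it is the allowance that counts: 0.8 kcal/mol around the barrier at B3LYP/def2-SVP with the median added, as in eight of ten or more of these steps. For this step too the sum came within the allowance: 18.2 kcal/mol, 0.5 kcal/mol from its barrier at B3LYP-D3(BJ)/def2-SVP; without the median added the miss is 0.1 kcal/mol; this step is itself among the 136 steps counted.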